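What sits at the reacting atoms as drawn: on one side a lone carbon bearing a hydroxyl group, on the other a carbon-nitrogen double bond whose nitrogen bears a methylene that carries a methyl ester: `[CH3:8][OH:5].COC(=O)C[N:7]=[CH2:3]>>[CH2:8]=[O:5].COC(=O)C[NH:7][CH3:3]`. The step drawn here, read from left to right, is an uncatalysed transfer of two hydrogens from an alcohol to an imine.

The alcohol is methanol. C8 carries three hydrogens, one of them H8, and a single bond to O5; O5 carries H5. The imine has a bare end: C3 carries two hydrogens and a double bond to N7, with no carbon substituent at all. N7 carries, apart from C3, a methylene carbon and no hydrogen, and that methylene is joined to the carbonyl carbon of the ester group. The ester group stands one carbon away from N7, and none of its bonds is among those that change: the carbonyl, the methoxy oxygen and the methylene appear unchanged on the right. Every species is neutral as drawn, with no formal charge on any atom.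

H8 starts on one carbon and ends on another: H8-C8 breaks and H8-C3 forms. H5 starts on oxygen and ends on nitrogen: O5-H5 breaks and H5-N7 forms. So two bonds form and two break, all four of them to hydrogen. The other two hydrogens on C8 stay where they are, as do the two on C3. Two further bonds only change order: C8-O5 rises to a double bond and C3-N7 drops to a single bond. The heavy atoms of the two molecules never become bonded to each other: C8 and C3 remain unconnected, as do O5 and N7.

New on the right: C8 and O5 are now formaldehyde, with two hydrogens on C8 and none on O5, while C3 is a methyl group on N7, and N7 is an amine nitrogen bearing the former H5.

Both barriers count from the separated molecules, at B3LYP-D3(BJ)/def2-SVP, with geometries and harmonic frequencies of that level, as ideal gases at 298.15 K and 1 atm each; in this class two molecules meet at the saddle point. A Gibbs free energy of activation adds to the electronic barrier the changes in zero-point energy, thermal enthalpy and, times minus the temperature, entropy. The barrier goes from 15.2 kcal/mol in electronic energy to 27.1 kcal/mol in free energy: by +11.9 kcal/mol. By itself the entropy term is +14.2 kcal/mol: two molecules that moved freely are one unit at the saddle point, and that motion is now vibration. Four in five of 76 counted reactions of the class show a correction from +10.0 kcal/mol to +12.3 kcal/mol, median +10.6 kcal/mol; here it lies inside that range. What to try on a further reaction of the class: add 10.6 kcal/mol, allow a margin of 1.7 kcal/mol; at least four cases in five stayed inside that. Here: 15.2 kcal/mol plus 10.6 kcal/mol makes 25.8 kcal/mol, against 27.1 kcal/mol computed: 1.3 kcal/mol apart, inside the margin.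

How often such an estimate holds was counted on some computed cases of the class; for further cases it may hold less often.

On the same geometries the more reliable ωB97M-V/def2-TZVP gives this step an electronic barrier of 27.5 kcal/mol.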